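Look at the groups on the reacting atoms as drawn here: `O=[C:3]1[CH2:9]/[C:8](=C/OC(F)(F)F)[O:1]1>>O=[C:3]=[CH2:9].FC(F)(F)OC=[C:8]=[O:1]`. The step drawn here, read from left to right, is a [2+2] cycloreversion of a 4-alkylidene beta-lactone to two ketenes. What does the left side hold? You have one molecule, `O=[C:3]1[CH2:9]/[C:8](=C/OC(F)(F)F)[O:1]1`, with a four-membered ring of C3, C9, C8 and O1. C3 carries a carbonyl oxygen outside the ring, and C9 is a methylene carbon with two hydrogens. And C8? It has an exocyclic double bond to a carbon with one hydrogen, and that carbon bears an oxygen capped by a trifluoromethyl group. O1 links C8 to C3. What stands on the right? You find two molecules: the parent ketene `[CH2:9]=[C:3]=O`, built from C9, C3 and the carbonyl oxygen, and `[O:1]=[C:8]=COC(F)(F)F`, a ketene with C8 and O1 at one end and, on its other carbon, the hydrogen and the oxygen with its trifluoromethyl group. Which bonds are gone? C9-C8 breaks and C3-O1 breaks. Which are new? No new pair of atoms is joined: C9-C3 rises to a double bond, and O1-C8 rises to a double bond. Each reaction energy is taken between the separate, relaxed molecules of the two sides; one set of geometries, optimised at B3LYP-D3(BJ)/def2-SVP, serves both levels; electronic energies in the gas phase are used throughout. This step's reaction energy is 34.7 kcal/mol at B3LYP-D3(BJ)/def2-SVP and 28.9 kcal/mol at B3LYP-D3(BJ)/def2-TZVP: a shift of -5.8 kcal/mol. In this class, with 54 steps counted, the median shift is -6.3 kcal/mol and eight of ten fall between -7.4 kcal/mol and -6.0 kcal/mol; this step, one of those counted, lies over that span. With a further step of this class in hand, its reaction energy at B3LYP-D3(BJ)/def2-SVP less 6.3 kcal/mol stands for the one at B3LYP-D3(BJ)/def2-TZVP, allowing 1.1 kcal/mol, as far as that span reaches from the median; that margin is on the change of level alone. For this step the rule yields 34.7 kcal/mol less 6.3 kcal/mol, that is 28.4 kcal/mol; the value computed at B3LYP-D3(BJ)/def2-TZVP is 28.9 kcal/mol, a gap of 0.5 kcal/mol, inside the margin; since the margin is the span's longer side, a step beyond the end nearer the median can still lie inside it.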